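Take the drawing and read off what sits on the reacting atoms: `CC(=O)OC[C:8]([C-:9](C#N)[N+:2](C)=[CH2:5])=[O:6]>>CC(=O)OC[C:8]1=[C:9](C#N)[N:2](C)[CH2:5][O:6]1`. The step drawn here, read from left to right, is a ring closure of an acyl azomethine ylide to a 4-oxazoline. What do you see at C9? You see a formal negative charge, a cyano group and a bond to N2. And at N2? This atom carries the formal positive charge and a methyl group, and it is double-bonded to C5, a methylene end with two hydrogens. On the other side of C9 stands C8, a carbonyl carbon whose oxygen is O6 and whose remaining substituent is an acetoxymethyl group: a methylene joined through oxygen to an acetyl group. Which bond has to form? You need C5-O6, the one new bond of the step, and it closes a five-membered ring of C5, O6, C8, C9 and N2. What happens to the multiple bonds you started with? N2-C5 drops to a single bond, C8-O6 drops to a single bond, and C9-C8 rises to a double bond. Now check the formal charges: the product, as drawn, carries none. Every barrier here is an electronic energy at B3LYP-D3(BJ)/def2-SVP; as its zero a barrier has the reactant at its lowest located minimum; a solvent model enters by single points alone, on the geometries optimised in the gas phase. For this step a barrier of 9.4 kcal/mol in a conductor-like polarizable continuum model of acetonitrile stands beside one of 9.0 kcal/mol in the SMD (solvation model based on density) continuum model of acetonitrile: the change of model shifts the barrier by -0.4 kcal/mol. Looking at all 43 counted steps of this class, this change of model moves the barrier by -0.5 kcal/mol in the median; -0.7 kcal/mol to -0.4 kcal/mol covers eight of ten steps; this step, itself counted, lies at the upper edge of that span. Where a further step of this class comes in, the estimate of the barrier in the SMD model of acetonitrile is the value in the conductor-like model of acetonitrile less 0.5 kcal/mol; the margin that goes with the estimate is 0.2 kcal/mol (so far does the span reach from its median); the margin tells how well the one model's barrier can stand in for the other's, nothing on either model's accuracy. Worked through for this step, 9.4 kcal/mol less 0.5 kcal/mol equals 8.9 kcal/mol, and the calculation in the SMD model of acetonitrile has 9.0 kcal/mol; the two lie 0.1 kcal/mol apart, inside the margin; with nothing taken off the gap would be 0.4 kcal/mol.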